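How high is the barrier for this step, and how much does that number differ from one level of theory to the next?

Start with the drawing: `CN(C)C(=O)[C:2]([CH:8]=[CH2:9])=[CH2:1].FC[CH:4]=[O:3]>>CN(C)C(=O)[C:2]1=[CH:8][CH2:9][O:3][C@H:4](CF)[CH2:1]1`. The dimethylamide group sits on C2, and C2 carries two neighbours of interest: the methylene end C1, joined to it by a double bond, and C8, which is double-bonded to the methylene end C9. In the other molecule, C4 is the aldehyde carbon, it carries the fluoromethyl group, and O3 is its oxygen.

Two bonds must form: C1-C4 and C9-O3. C2-C8 rises to a double bond. C1-C2 drops to a single bond, C8-C9 drops to a single bond, and C4-O3 drops to a single bond. The product as drawn holds a six-membered ring with one oxygen in it, and the dimethylamide group stays on C2. The step drawn here, read from left to right, is a hetero-Diels-Alder reaction of a diene with a heterodienophile.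

The saddle point and the minima on both sides were optimised at B3LYP-D3(BJ)/def2-SVP in the gas phase, and every other level here is a single point on those geometries. At the saddle point the reacting atoms form a ring of six atoms, and the shape is endo. Two questions are open. What barrier does each level give? And how far does each one stand from the level of the geometry?

Unless the sentence names something else, read every energy as electronic energy at B3LYP-D3(BJ)/def2-SVP in the gas phase and every barrier as measured from the separated molecules. Begin where the structures were optimised: the step faces a 12.2 kcal/mol barrier above the separated molecules, in electronic energy at B3LYP-D3(BJ)/def2-SVP in the gas phase. With the first change of basis set, the calculation arrives at an 11.8 kcal/mol barrier above the separated molecules, in electronic energy at B3LYP-D3(BJ)/6-31G(d)//B3LYP-D3(BJ)/def2-SVP in the gas phase. The second change of basis set brings an 18.3 kcal/mol barrier above the separated molecules, in electronic energy at B3LYP-D3(BJ)/def2-TZVP//B3LYP-D3(BJ)/def2-SVP in the gas phase. The next name in the series brings a 14.3 kcal/mol barrier above the separated molecules, in electronic energy at M06-2X/6-31G(d)//B3LYP-D3(BJ)/def2-SVP in the gas phase. One of the two remaining single points brings a 20.1 kcal/mol barrier above the separated molecules, in electronic energy at ωB97X-D/6-311+G(d,p)//B3LYP-D3(BJ)/def2-SVP in the gas phase. The final one brings a 21.6 kcal/mol barrier above the separated molecules, in electronic energy at ωB97X-D/def2-TZVP//B3LYP-D3(BJ)/def2-SVP in the gas phase.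

What separates the two sides of the step? Where the structures were optimised, the step has a reaction energy of -32.9 kcal/mol between the separate, relaxed molecules of the two sides, in electronic energy at B3LYP-D3(BJ)/def2-SVP in the gas phase. The first change of basis set brings a reaction energy of -32.7 kcal/mol between the separate, relaxed molecules of the two sides, in electronic energy at B3LYP-D3(BJ)/6-31G(d)//B3LYP-D3(BJ)/def2-SVP in the gas phase. The second brings a reaction energy of -23.5 kcal/mol between the separate, relaxed molecules of the two sides, in electronic energy at B3LYP-D3(BJ)/def2-TZVP//B3LYP-D3(BJ)/def2-SVP in the gas phase. The next name in the series brings a reaction energy of -38.5 kcal/mol between the separate, relaxed molecules of the two sides, in electronic energy at M06-2X/6-31G(d)//B3LYP-D3(BJ)/def2-SVP in the gas phase. One of the two remaining single points brings a reaction energy of -30.1 kcal/mol between the separate, relaxed molecules of the two sides, in electronic energy at ωB97X-D/6-311+G(d,p)//B3LYP-D3(BJ)/def2-SVP in the gas phase. The final one brings a reaction energy of -29.1 kcal/mol between the separate, relaxed molecules of the two sides, in electronic energy at ωB97X-D/def2-TZVP//B3LYP-D3(BJ)/def2-SVP in the gas phase.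

Now set each barrier against the level of the geometry, in the same sequence. To begin with, going from B3LYP-D3(BJ)/def2-SVP to B3LYP-D3(BJ)/6-31G(d)//B3LYP-D3(BJ)/def2-SVP, in electronic energy in the gas phase, moves the barrier, counted from the separated molecules, by 0.4 kcal/mol: the two values count as about the same. For the second basis set, going from B3LYP-D3(BJ)/def2-SVP to B3LYP-D3(BJ)/def2-TZVP//B3LYP-D3(BJ)/def2-SVP, in electronic energy in the gas phase, raises the barrier, counted from the separated molecules, by 6.1 kcal/mol. Next in the series, going from B3LYP-D3(BJ)/def2-SVP to M06-2X/6-31G(d)//B3LYP-D3(BJ)/def2-SVP, in electronic energy in the gas phase, raises the barrier, counted from the separated molecules, by 2.1 kcal/mol. Then, going from B3LYP-D3(BJ)/def2-SVP to ωB97X-D/6-311+G(d,p)//B3LYP-D3(BJ)/def2-SVP, in electronic energy in the gas phase, raises the barrier, counted from the separated molecules, by 7.9 kcal/mol. And finally, going from B3LYP-D3(BJ)/def2-SVP to ωB97X-D/def2-TZVP//B3LYP-D3(BJ)/def2-SVP, in electronic energy in the gas phase, raises the barrier, counted from the separated molecules, by 9.4 kcal/mol.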